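On seeing `FC(F)(F)c1c(sc2c1sc(Br)c2Br)[C:5](=O)[O-:2].C[CH2:6][Br:3]>>Brc1sc2c(c([C:5](=O)[O:2][CH2:6]C)sc2c1Br)C(F)(F)F.[Br-:3]`, the forecaster reasoned that O2 would attack C6 from the side opposite Br3 and that Br3 would leave as bromide. The step is a displacement of halide from an alkyl halide by a carboxylate. As drawn, O2-C6 forms and C6-Br3 breaks.

How high should the barrier be? The forecaster judged the nucleophile weak for a bare anion. It reasoned that the charge was shared over two oxygens and drawn further into the ring with its bromines and trifluoromethyl group. The anion should therefore be a poor base, and the forecaster thought the attraction between ion and dipole would help less. Without solvent, the two reactants should attract each other into a bound pair below the separated partners in electronic energy. The transition state should sit above the separated pair in that energy. The forecaster argued that joining two species into one would cost entropy at standard pressure and add to the free energy. It put these terms together into one figure for the barrier.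

How stretched should the two bonds be? The forecaster reasoned that this carboxylate would be a leaving group not much poorer than bromide. It expected a fairly central transition state on those grounds. The forecaster expected C6-Br3 to stretch clearly beyond its length in the reactant. It judged that a weak nucleophile would need to come in reasonably close and that O2-C6 would have a typical length for a partial bond.

What does the calculation give for the energies? The neural network potential OrbMol v2 provided both geometries and energies. Counting starts at the separated molecules, in gas-phase free energy (1 atm, 298 K, low modes treated after Grimme), except where stated. The two sides of the step differ by a reaction energy of 5.6 kcal/mol between the separate, relaxed molecules of both sides. The saddle point stands at a barrier of 19.5 kcal/mol. The blind forecast of 14.0 kcal/mol for the barrier ended up 5.5 kcal/mol too low. The path began from a single starting conformer.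

How far have the bonds changed at the transition state? GFN2-xTB yielded charges and Wiberg bond orders. The computed structure carries an O2-C6 bond order of 0.32 in the transition state, a C6-Br3 bond order of 0.50 and a C5-O2 bond order of 1.40.

What are the lengths of the two bonds? The bond that breaks comes up here. In the reactant the computation yields a C6-Br3 separation of 1.98 Å at the path's reactant end, and the computed saddle point has a C6-Br3 separation of 2.52 Å in the transition state. The guess of 2.42 Å for C6-Br3 proved 0.10 Å too short.

The bond that forms remains. The product shows O2-C6 measuring 1.48 Å at the product end of the path, and the saddle point shows O2-C6 at 2.00 Å in the transition state. The forecast of 2.02 Å for O2-C6 was 0.02 Å too long. The potential stands in for ωB97M-V with def2-TZVPD. In a polar solvent, which stabilises the halide ion, such an alkylation as a rule runs downhill; the uphill reaction energy holds for the gas phase.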